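Let us stand at the reactant end of the path, where every bond is as drawn, and write the whole step on the board: `CC[N+:3](=[CH2:7])[O-:8].O=C(C(F)(F)F)[C:5]1=[CH:2]CCC1>>CC[N:3]1[CH2:7][C@@:5]2(C(=O)C(F)(F)F)CCC[C@H:2]2[O:8]1`. The step drawn here, read from left to right, is a 1,3-dipolar cycloaddition of a nitrone to an alkene. The group on the reacting carbon of the ring sits under the dipole's middle atom, and the ring that holds the reacting double bond points away from that atom.

We take the two molecules one at a time. One of them is `CC[N+:3](=[CH2:7])[O-:8]`. Its N3 carries a formal positive charge and an ethyl group; N3 is double-bonded to the methylene carbon C7 and singly bonded to O8, which carries a formal negative charge. The other is `O=C(C(F)(F)F)[C:5]1=[CH:2]CCC1`. This molecule holds a ring of five carbons with one double bond in it. In our labels that double bond is C5-C2. C5 carries a carbonyl group, the carbonyl carbon in turn carries a trifluoromethyl group, and C2 carries one hydrogen.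

Now we read across the arrow. Two bonds form: C7-C5 and O8-C2. C7-N3 drops to a single bond, and C5-C2 drops to a single bond. N3 keeps its ethyl group and its bond to O8, and neither atom carries a formal charge on the right. In the drawn product N3, C7, C5, C2 and O8 make up a new ring, which shares C5-C2 with the carbon ring. C5 ends with four bonds to carbon.

So much for the drawing; the rest needs numbers. What follows is electronic energy at B3LYP-D3(BJ)/def2-SVP in the gas phase, with each barrier counted from the complex of the two partners, wherever nothing else is named. Bond orders are Wiberg bond orders in the IAO basis.

We keep our eyes on C7 and C5, then on O8 and C2. 25% of the way along the stretch of the path in which the bonds change, the electronic energy at B3LYP-D3(BJ)/def2-SVP in the gas phase lies 5.1 kcal/mol above the complex of the two partners; C7-C5 measures 2.58 Å (bond order 0.11), O8-C2 measures 2.08 Å (0.27).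

Where does the transition state that joins C7 to C5 and O8 to C2 lie? The transition state lies at 46% of the stretch of the path in which the bonds change, and judged by how far the bond changes have come, the transition state is early.

How high is it, with C7-C5 and O8-C2 both in the making? The calculation gives a barrier of 8.1 kcal/mol at B3LYP-D3(BJ)/def2-SVP in the gas phase, in electronic energy, above the complex of the two partners. Right beside it, for the same transition state of C7-C5 and O8-C2, stands a barrier of 8.6 kcal/mol at ωB97M-V/def2-TZVP//B3LYP-D3(BJ)/def2-SVP in the gas phase, in electronic energy, above the complex of the two partners.

Which of the two, C7-C5 or O8-C2, has come further at that point? O8-C2 is further along than C7-C5 at the transition state.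

Do C7-C5 and O8-C2 change together or one after the other? Along the path O8-C2 changes before C7-C5, and along the path the bonds change in one stage.

Where on the stretch does each of them reach its midpoint? O8-C2 is half changed at 44% of the stretch of the path in which the bonds change, and C7-C5 is half changed at 68% of that stretch.

We go back to the same pair, C7-C5 and O8-C2, at one further point. 98% of the way along the stretch of the path in which the bonds change, the electronic energy at B3LYP-D3(BJ)/def2-SVP in the gas phase lies 10.9 kcal/mol below the complex of the two partners; C7-C5 measures 1.68 Å (bond order 0.84), O8-C2 measures 1.46 Å (0.91).

The path goes on beyond the point at 98% of that stretch: the energy there is still 6.4 kcal/mol above the minimum at the product end of the path. In the calculation the step has a reaction energy of -17.3 kcal/mol at B3LYP-D3(BJ)/def2-SVP in the gas phase, in electronic energy, between the minima at the two ends of the path.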